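Let us put the two reactions on the board and read what is drawn. The hydrogen member is `C[CH2:1][N+:6](C)(C)/C=[C-:7]/N>>C[CH2:1]/[C:7](N)=C\[N:6](C)C`, the methyl member `C[CH:1](C)[N+:6](C)(C)/C=[C-:7]/N>>C[CH:1](C)/[C:7](N)=C\[N:6](C)C`. In each reactant, C1 is bonded to N6, an ammonium nitrogen that also carries two methyl groups and a vinyl carbon. That vinyl carbon is doubly bonded to C7, which bears the formal negative charge and an amino group. In each product, C1 sits on C7, N6 is a neutral dimethylamino nitrogen, and both formal charges are gone. Two bonds change: C1-N6 breaks and C1-C7 forms. The reacting atoms, with the vinyl carbon between N6 and C7, make a ring of four at the saddle point.

What is changed between the members? One hydrogen on C1 is swapped for a methyl group. In the hydrogen member C1 carries one methyl group and two hydrogens; in the methyl member it carries two methyl groups and one hydrogen. The change sits directly on the atom that gives up one bond and takes on the other.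

From the structures alone, the forecaster pictured the migrating carbon as short of electrons at the transition state. It reasoned that alkyl groups on that carbon should stabilise such a situation, so that a secondary carbon would cope better than a primary one. The forecaster thought that the bond from the quaternary nitrogen to a branched carbon would be weaker in the reactant. The forecaster argued that forming the new bond to a more substituted carbon would eat into this advantage, but that it would not reverse it.

Now we need energies, and a convention for them: barriers are counted from the reactant as the data set optimised it on its own; unless something else is named they are given in electronic energy, in the gas phase, at B3LYP-D3/TZVP. The energies are the RGD1 data set's own, at B3LYP-D3/TZVP; the set assigned each saddle point to its reaction with a trained classifier and reports no path followed from any of them at a DFT level; bond orders and charges are ours, at B3LYP-D3(BJ)/def2-SVP on the data set's geometries.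

On what the extra methyl group does, the calculation gives that the barrier in electronic energy at B3LYP-D3/TZVP in the gas phase (above the reactant as the data set optimised it on its own) of the methyl member lies 1.9 kcal/mol below that of the hydrogen member. On which member: the blind forecast that the methyl member would have the lower barrier holds: the barrier in electronic energy at B3LYP-D3/TZVP in the gas phase (above the reactant as the data set optimised it on its own) for the methyl member, 30.9 kcal/mol, is lower than that for the hydrogen member, 32.8 kcal/mol. On the size of the gap: the blind forecast of 3.0 kcal/mol for the gap by which the methyl member would lie below the other, both barriers taken in electronic energy at B3LYP-D3/TZVP in the gas phase (above the reactant as the data set optimised it on its own), came out 1.1 kcal/mol too large, which counts as a hit.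

Next we look at each saddle point. A word on the yardstick: bond orders are Wiberg bond orders in the IAO basis, at B3LYP-D3(BJ)/def2-SVP on the data set's geometries. We ask about C1-N6, then about C1-C7, and about how evenly the two change; the calculation finds that the two members are about the same in the mean share of their change in bond order that the two forming and breaking bonds have made, the share of its change in bond order that C1-C7 has made, the share of its change in bond order that C1-N6 has made and the synchronicity, all at the transition state. On where the saddle point sits between the two sides: the transition state is central in both members. Finally the product side, where the calculation finds that the reaction energy in electronic energy at B3LYP-D3/TZVP in the gas phase (between the molecules of the two sides, each as the data set optimised it on its own) for the hydrogen member, -62.4 kcal/mol, and that for the methyl member, -62.9 kcal/mol, are about the same.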